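What could a forecaster see here, and what lay out of sight? It had the structures and the bonds that change: `O([c:1]1[cH:6][c:2](F)c(c(c1)F)S(=O)(=O)N1CCN(S(=O)(c2ccc3c(OCCO3)c2)=O)CC1)C.F[C:5](F)F>>c1c2c(OCCO2)ccc1S(N1CCN(S(=O)(=O)C2=[C:2](F)[C@@H:6]([C:5](F)(F)F)[C:1](C=C2F)OC)CC1)(=O)=O`. The change drawn is an addition of a small carbon radical to a carbon of a six-membered aromatic ring. As drawn, C5 of the trifluoromethyl radical bonds to C6, the ring carbon that carries hydrogen and stands between C1, with its methoxy group, and C2, with its fluorine. C6-C5 forms, and the ring bonds C1-C6 and C6-C2 each drop to a single bond. The product as drawn has its unpaired electron on C1. Out of sight lay every energy and every distance. Two things have to be known before anything can be said about this step: the height of the barrier and the length of the forming bond at the transition state.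

The forecaster reasoned that the radical was highly reactive and electron-poor. It thought that the new bond would be strong and the addition clearly exothermic. It expected an early transition state with a long forming bond and little distortion of the ring. The forecaster argued that the methoxy group on C1 would activate C6 against an electrophilic radical. It judged that the fluorine on C2 would withdraw inductively and donate a little. The forecaster reasoned that the sulfonyl group and the second fluorine would make the ring poorer in electrons and raise the barrier modestly. It concluded that these effects would roughly cancel. The forecaster assumed that dispersion attraction on approach would lower the electronic energy of the transition state.

What do the energies mean here? Their terms have to be fixed before any comparison: numbers mean gas-phase electronic energy, counted from the isolated molecules. OrbMol v2 (a neural network potential) yielded the geometries and energies.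

What separates the two sides in energy? This step has a reaction energy of -18.1 kcal/mol between the isolated, relaxed molecules of the two sides. And how high is the climb between them? The calculation yields a barrier that comes to 3.0 kcal/mol. The blind guess of 3.5 kcal/mol for the barrier lies 0.5 kcal/mol over the calculated value. The barrier rests on a single starting conformer.

Next, the geometry, beginning with the ring. The reactant has C1-C6 of length 1.39 Å at the path's reactant end and a C6-C2 distance of 1.38 Å at the path's reactant end. At the transition state the same two bonds show C1-C6 measuring 1.42 Å in the transition structure and a C6-C2 distance of 1.41 Å at the transition state. The product has C1-C6 measuring 1.51 Å at the path's end and a C6-C2 distance of 1.50 Å at the product end.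

What about the new bond itself? The product has C6-C5 measuring 1.54 Å in the path's last minimum. The optimised saddle point shows a C6-C5 distance of 2.14 Å at the saddle. The guess of 2.30 Å for C6-C5 is 0.16 Å longer than the calculated value. The potential approximates ωB97M-V with def2-TZVPD. To agree with DFT on similar steps, the energy of the separated reactants was raised by four tenths of a kcal/mol.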